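Question: in the reaction `C[C:1](=[CH2:6])[CH:5]=[O:3].CCO[CH:9]=[CH2:2]>>CCO[C@@H:9]1[O:3][CH:5]=[C:1](C)[CH2:6][CH2:2]1`, how do the bonds change along the path, where does the transition state lie and how high is the barrier?

In `C[C:1](=[CH2:6])[CH:5]=[O:3]`, C1 carries a methyl group and is joined by a double bond to the methylene end C6; C1 is also joined to C5, which bears the carbonyl oxygen O3. In `CCO[CH:9]=[CH2:2]`, C9 carries the ethoxy group and is joined by a double bond to the methylene end C2. Two bonds form, C6-C2 and O3-C9. C1-C5 gains double-bond character, while C6-C1, C5-O3 and C2-C9 each drop to a single bond. The ring of the drawn product holds six atoms.

The step drawn here, read from left to right, is a hetero-Diels-Alder reaction of a heterodiene with an alkene.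

From these structures the forecaster reasoned that O3 would pull density from C1 and C6. It reasoned that the ether oxygen would push density onto C2 and leave C9 electron-poor. This polarization should pair C2 with C6 and C9 with O3. The forecaster expected one stage with a single transition state. C6-C2 should form first because the largest orbital coefficients of the partners should meet at C6 and C2. The forecaster reasoned that this bond should leave a partial positive charge on C9 that the ethoxy group would stabilize. O3-C9 should then close as the oxygen lone pair collapses onto that carbon. The transition state should be early since C6-C2 would still be long at the crest and O3-C9 would remain large. The forecaster judged that the pairing of an electron-rich with an electron-poor partner should lower the barrier but that the lost conjugation of the enol ether should still cost energy.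

Now to the calculation. What follows is electronic energy at B3LYP-D3(BJ)/def2-SVP in the gas phase, with each barrier counted from the complex of the two partners, wherever nothing else is named. Bond orders are Wiberg bond orders in the IAO basis.

Take the forming bonds C6-C2 and O3-C9: 1% into the stretch of the path in which the bonds change, the electronic energy at B3LYP-D3(BJ)/def2-SVP in the gas phase stands at 5.1 kcal/mol above the complex of the two partners; C6-C2 is 2.62 Å long (bond order 0.08), O3-C9 is 2.77 Å long (0.03).

Where does the transition state lie? The transition state is reached at 38% of the stretch of the path in which the bonds change. The blind forecast that the transition state would be early holds: the two forming bonds have made 35% of their change in bond order at the transition state, on average: by that measure (under 40% early, over 60% late) it is early; where it lies on the way, in per cent of the stretch, is another measure.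

How high is the barrier? The calculation arrives at a barrier that comes to 20.9 kcal/mol above the complex of the two partners, in electronic energy at ωB97M-V/def2-TZVP//B3LYP-D3(BJ)/def2-SVP in the gas phase. The path's own profile has a barrier that comes to 15.2 kcal/mol above the complex of the two partners, in electronic energy at B3LYP-D3(BJ)/def2-SVP in the gas phase. The blind forecast of 18.0 kcal/mol for the barrier in electronic energy above the complex of the two partners at B3LYP-D3(BJ)/def2-SVP in the gas phase turned out 2.8 kcal/mol too high.

Do C6-C2 and O3-C9 change together or one after the other? The blind forecast that C6-C2 would change before O3-C9 along the path holds: along the path O3-C9 lags behind C6-C2. C6-C2 has made half of its change by 37% of the stretch of the path in which the bonds change, and O3-C9 has made half of its change by 70% of that stretch. As for the profile, the blind forecast that the path would run in one stage holds: the path has a single stage.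

The bond to look at now is O3-C9: 73% into the stretch of the path in which the bonds change, the electronic energy at B3LYP-D3(BJ)/def2-SVP in the gas phase stands at 3.8 kcal/mol above the complex of the two partners; C6-C2 is 1.58 Å long (bond order 0.93), O3-C9 is 2.04 Å long (0.49).

The point at 73% of that stretch is not the path's end: its energy stands 32.7 kcal/mol above the minimum at the product end of the path. The step has a reaction energy that comes to -28.9 kcal/mol between the minima at the two ends of the path, in electronic energy at B3LYP-D3(BJ)/def2-SVP in the gas phase.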